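Which bonds change in the step `C/[N+:2]([CH2-:3])=[CH:1]\C#N.C[Si](C)(C)[C:9]#[CH:7]>>C[Si](C)(C)[C:9]1=[CH:7][CH2:3][N:2](C)[C@@H:1]1C#N`, and what is its barrier?

C1-C9 and C3-C7 have to be made, C9-C7 drops to a double bond, and C1-N2 drops to a single bond. The step drawn here, read from left to right, is a 1,3-dipolar cycloaddition of an azomethine ylide to an alkyne. No bond breaks outright in the step.

The ylide is a chain of three atoms, with N2 in the middle between C1 and C3. N2 carries the formal positive charge and bears a methyl group. C3 is a methylene end with two hydrogens and the formal negative charge. C1 is joined to N2 by a double bond as drawn, and it bears one hydrogen and a cyano group. The two ends of the ylide therefore differ: one carries a substituent, the other carries only hydrogens.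

The alkyne has a terminal triple bond between C9 and C7. C9 bears a trimethylsilyl group and C7 bears one hydrogen, so this partner also has two different ends. The labels say how the ends pair up: C1, the carbon with the cyano group, meets C9, the carbon with the silyl group, and the methylene carbon C3 meets C7, the carbon with the hydrogen.

The product holds a new five-membered ring of N2, C1, C9, C7 and C3, closed by the two new bonds, with one double bond in the ring, between C9 and C7. N2 is now a neutral amine nitrogen. C1, bearing hydrogen, the cyano group, N2 and C9, is a stereocentre, drawn as one configuration.

Gas phase, electronic energies, barriers from the complex of the two partners; the geometries come from B3LYP-D3(BJ)/def2-SVP. The barriers here count from the complex to which the two molecules first bind: at B3LYP-D3(BJ)/def2-SVP it lies 8.5 kcal/mol below them, and from them the barrier would read -3.9 kcal/mol, a negative number. The depth of the complex is no sharp number here: in a double-zeta basis close partners borrow each other's basis functions, and that lowers both the complex and the transition state by a few kcal/mol against the separated molecules. From B3LYP-D3(BJ)/def2-SVP to B3LYP-D3(BJ)/def2-TZVP this step's barrier goes from 4.6 kcal/mol to 5.5 kcal/mol: by +0.9 kcal/mol. Among the 137 steps of its class computed alike the median move is +0.9 kcal/mol; between +0.2 kcal/mol and +1.4 kcal/mol lie eight of ten: this step lies inside that span. What to allow for on a next step of this class computed alike: 0.7 kcal/mol around the barrier at B3LYP-D3(BJ)/def2-SVP with the class's median added, as in eight of ten or more of these steps. For this step too the sum came within the allowance: 5.5 kcal/mol, 0.0 kcal/mol from its barrier at B3LYP-D3(BJ)/def2-TZVP; with nothing added the two barriers lie 0.9 kcal/mol apart; this step is itself among the 137 steps counted.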